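What does it cost to bring an alcohol, an acetyl group and a carboxylate to one transition state? Look at the reaction as drawn: `c1c(OCCC=C)ccc(c1)[C@H]([OH:5])[C@H]1OC(=O)c2c1cc(cc2OC)OC.n1(c[n+:2]([C:3](=O)C)cc1)C.O=C([O-:4])C(C)C>>[C:3]([O:5][C@H]([C@H]1OC(=O)c2c(OC)cc(cc21)OC)c1ccc(cc1)OCCC=C)(C)=O.[OH:4]C(C(C)C)=O.c1cn(C)c[n:2]1`

What happens here is an acyl transfer from an acyl imidazolium ion to an alcohol, with a carboxylate taking the proton.

Now read the structures with me. In the substrate, O5 carries H5 and sits on a carbon that also bears an aryl ring and a carbon of a lactone ring. In the acetyl methylimidazolium, C3 is the carbonyl carbon of the acetyl group, with a methyl group on it, and it is bonded to N2, the ring nitrogen drawn with the positive charge. The other ring nitrogen carries a methyl group. In the isobutyrate, O4 is the oxygen drawn with the negative charge.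

What must change? Around C3, O5-C3 forms and C3-N2 breaks. Around H5, O5-H5 breaks and H5-O4 forms. O5 has a part in both changes. That leaves you two questions. How far does C3 stand from O5 and from N2 at the saddle? And where does H5 stand between O5 and O4?

You need yardsticks. For the bonds that break, the computation returns C3-N2 measuring 1.45 Å at the start of the path and an O5-H5 distance of 1.00 Å at the reactant end of the path. For the bonds that form, the yardsticks are an O5-C3 distance of 1.35 Å at the end of the path and an H5-O4 distance of 1.01 Å at the product end of the path.

And between these two pictures? The optimised structure has 2.00 Å for O5-C3 and 1.13 Å for H5-O4 and 1.50 Å for C3-N2 and 1.30 Å for O5-H5 in the transition structure.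

Next come bond orders, and the Wiberg bond orders were taken from GFN2-xTB. How is H5 shared between O5 and O4? You find O5-H5 with a bond order of 0.29 in the transition state and H5-O4 with a bond order of 0.53. And C3, between O5 and N2? The computed values are O5-C3 with a bond order of 0.29 and C3-N2 with a bond order of 0.84.

Now to the energies. The energies and geometries were taken from the neural network potential OrbMol v2. The potential was trained to match ωB97M-V/def2-TZVPD. A small network taught on like steps at the potential's target DFT level corrected each electronic energy. Gas-phase electronic energy is meant, measured from the path's first minimum; at the start of the path the molecules lie together as one complex.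

How high is the transition state, then? The climb comes out as an activation barrier of 9.1 kcal/mol. The start is one located arrangement of the partners, in one conformer, which need not be the lowest.

And where does the step finish? The calculation assigns it a -23.0 kcal/mol reaction energy, between the path's two minima, the products staying together as one complex. Zero-point energy is not part of the electronic energies, while a hydrogen moves in this step. The drawing leaves out a hydrogen bond from the former H5 to N2, present at the end. At the end of this path the imidazole has left the carbon; a shallow tetrahedral adduct on the way is not ruled out at the reference level.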